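What could the forecaster see? It had the structures and the list of changing bonds, and no number of any kind. The drawing has `C[C@@H:5](CC#N)[C:9](=O)[CH:7]=[N+:2]=[N-:6]` on one side and `C[C@H:5]([CH:7]=[C:9]=O)CC#N` with `[N:2]#[N:6]` on the other. In the reactant the carbonyl carbon C9 carries C5 and C7. C5 bears a methyl group and a cyanomethyl group, and C7 is the diazo carbon, joined to N2 and through it to N6. C7-N2 breaks, C5-C9 breaks and C5-C7 forms, so C5 moves from C9 to C7 while N2 and N6 leave as dinitrogen. What the forecaster could not see was any length, bond order or energy of the transition state.

The forecaster reasoned that the nitrogen loss would run ahead of the carbon shift. It expected C7-N2 to be strongly stretched at the transition state. It reasoned that the migration would trail that departure, so C5-C9 should have lengthened only slightly. The forecaster concluded that the transition state would be central, because the nitrogen loss should be advanced by then. The forecaster reasoned that a secondary carbon like C5 should migrate readily, and it guessed the barrier a little lower on that account.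

What has to be established first is that a saddle point connects the two sides. The optimised structure has a single imaginary frequency of 279i cm-1. What moves in that mode? Of the stretching of the three forming and breaking bonds in the imaginary mode, C7-N2 makes up 72%. Of the stretching of the three forming and breaking bonds in the imaginary mode, C5-C7 makes up 22%.

Next come the distances, one bond at a time, starting with the bond to nitrogen. The path opens with a C7-N2 distance of 1.31 Å at the reactant end of the path and reaches a C7-N2 distance of 2.20 Å at the transition state. The forecast of 1.98 Å for C7-N2 was 0.22 Å too short.

What of the bond that C5 has to give up? The path starts from a C5-C9 distance of 1.54 Å at the reactant end of the path and arrives at a C5-C9 distance of 1.61 Å at the transition state. The forecast of 1.68 Å for C5-C9 was 0.07 Å too long, which counts as a hit. And the new bond? The calculation has a C5-C7 distance of 2.23 Å, on the way to a C5-C7 distance of 1.52 Å at the product end of the path.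

Distances alone leave the next question open, and it needs a scale: by bond order is meant the Wiberg bond order in the IAO basis, by charge the IAO charge, at B3LYP-D3(BJ)/def2-SVP. The optimised geometry carries a C7-N2 bond order of 0.21 at the transition state, a C5-C9 bond order of 0.77 and a C5-C7 bond order of 0.18. What do these amount to as progress? C7-N2 has covered 84% of the way to its product bond order. C5-C9 has covered 18% of the way to its product bond order. C5-C7 has covered 17% of the way to its product bond order. The three forming and breaking bonds have made 40% of their change in bond order on average, with a synchronicity of 0.45 at the transition state. The blind forecast that the transition state would be central holds: this is a central transition state. On the course of the path, along the path the bonds change in one stage. Concerning the sequence, along the path C7-N2 changes before C5-C7.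

Does the charge on the atoms at the breaking bond move as well? N2 carries a charge of 0.26 e on N2 at the reactant end of the path and then a charge of 0.05 e on N2 at the transition state. C7 carries a charge of -0.29 e on C7 at the reactant end of the path and then a charge of -0.22 e on C7 at the transition state.

That leaves the energy, and it needs a convention: unless something else is named, an energy here is an enthalpy at ωB97M-V/def2-TZVP on geometries from B3LYP-D3(BJ)/def2-SVP in the gas phase, and a barrier is counted from the reactant at its lowest located minimum. What separates the two sides of the step? The calculation arrives at a reaction energy in enthalpy between the separate, relaxed molecules of the two sides at ωB97M-V/def2-TZVP//B3LYP-D3(BJ)/def2-SVP in the gas phase that comes to -34.5 kcal/mol. And how high is the climb to the saddle point? It comes out as a 30.5 kcal/mol barrier in enthalpy above the reactant at its lowest located minimum at ωB97M-V/def2-TZVP//B3LYP-D3(BJ)/def2-SVP in the gas phase. The blind forecast of 28.0 kcal/mol for the barrier in enthalpy above the reactant at its lowest located minimum at ωB97M-V/def2-TZVP//B3LYP-D3(BJ)/def2-SVP in the gas phase was 2.5 kcal/mol too low.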